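Let us put the two structures side by side on the board, `c1ccc([C@H:5]([O:2][CH:9]=[CH2:8])[CH:6]=[CH2:4])cc1` on the left and `c1ccc(/[CH:5]=[CH:6]/[CH2:4][CH2:8][CH:9]=[O:2])cc1` on the right, and begin where the forecaster began. The forecaster thought at once of a sigmatropic shift of an allyl vinyl ether. Reading the drawings, we can all see what has to happen. O2-C5 breaks. C8-C4 forms. C9-O2 rises to a double bond, the carbonyl of the aldehyde. C5-C6 rises to a double bond next to the phenyl ring. C8-C9 drops to a single bond, and C6-C4 drops to a single bond. The six atoms O2, C9, C8, C4, C6 and C5 close a ring at the transition state, and the shape asked for is the boat.

Now the forecaster's argument. The forecaster reasoned that the phenyl group on C5 would be the decisive substituent. It reasoned that this group should stabilize positive or radical character growing on C5 as the bond to oxygen loosens. The forecaster concluded that the transition state would be dissociative, with the breaking bond expected to be stretched a good way. The new carbon-carbon bond was expected to be still long at that point. From that picture came its two guessed lengths.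

On position, the forecaster argued that the product should profit from a strong carbonyl and from conjugation of the new double bond with the ring. It reasoned that the step should therefore be clearly exothermic, and that the saddle point would sit early. The forecaster held that the reorganization of the bonds would be incomplete there.

On the barrier, the forecaster pictured two effects pulling against each other. The benzylic stabilization should bring the barrier down. The boat was expected to pay for eclipsing and for poorer overlap between the termini. The forecaster judged that the balance of the two would set its guess.

So much for what one sees without a computer. We turn to the geometry of the saddle point, where the calculation gives 2.61 Å for C8-C4 and 2.02 Å for O2-C5 at the transition state. For scale, the path starts with O2-C5 at 1.42 Å at the reactant end of the path and it finishes with C8-C4 at 1.53 Å at the product end of the path.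

How far has each bond come? A word on definitions before we answer: the charges are IAO charges and the bond orders are of Wiberg's kind, in the IAO basis, at B3LYP-D3(BJ)/def2-SVP. By that measure O2-C5 has made 63% of its change in bond order at the transition state, while C8-C4 has made 20% of its change in bond order. The calculation also finds that on average the two forming and breaking bonds stand at 42% of their change in bond order. As for the sequence, along the path O2-C5 changes before C8-C4, and the path runs in one stage. On the oxygen, the calculation puts -0.33 e on O2 at the reactant end of the path and then -0.45 e on O2 at the transition state. For the benzylic carbon it gives 0.09 e on C5 at the reactant end of the path and 0.01 e on C5 at the transition state.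

Now we need energies, and a convention for them: barriers are counted from the reactant at its lowest located minimum; unless something else is named they are given in enthalpy, in the gas phase, at B3LYP-D3(BJ)/def2-TZVP//B3LYP-D3(BJ)/def2-SVP. For the climb the calculation gives a 23.3 kcal/mol barrier in enthalpy above the reactant at its lowest located minimum at B3LYP-D3(BJ)/def2-TZVP//B3LYP-D3(BJ)/def2-SVP in the gas phase. For the whole step it gives a reaction energy of -20.7 kcal/mol in enthalpy between the separate, relaxed molecules of the two sides at B3LYP-D3(BJ)/def2-TZVP//B3LYP-D3(BJ)/def2-SVP in the gas phase.

That leaves the guesses, one at a time. On the breaking bond, the blind forecast of 2.05 Å for O2-C5 at the transition state came out 0.03 Å too long, which counts as a hit. On the forming bond, the forecast of 2.40 Å for C8-C4 came out 0.21 Å too short. On where the saddle point lies along the path, the blind forecast that the transition state would be early does not hold: the saddle point is central. And on the height of the climb, the blind forecast of 28.5 kcal/mol for the barrier in enthalpy above the reactant at its lowest located minimum at B3LYP-D3(BJ)/def2-TZVP//B3LYP-D3(BJ)/def2-SVP in the gas phase came out 5.2 kcal/mol too high.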